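`Cl[C:7](=[CH2:3])[CH:4]=[O:1].CCO[CH:8]=[CH2:6]>>CCO[C@H:8]1[CH2:3][C:7](Cl)=[CH:4][O:1][CH2:6]1`

`Br[C:7](=[CH2:3])[CH:4]=[O:1].CCO[CH:8]=[CH2:6]>>CCO[C@@H:8]1[CH2:3][C:7](Br)=[CH:4][O:1][CH2:6]1`

Each of the two reactions drawn here, read from left to right, is a hetero-Diels-Alder reaction of a heterodiene with an alkene.

Single change to keep in mind: the chloro member has chlorine on C7, the bromo member has bromine on C7, and every other atom of the two drawings is the same. From here on, the atoms and bonds go for both. The heterodiene is an aldehyde with a vinyl unit on its carbonyl carbon: O1 is double-bonded to C4, C4 is bonded to C7, and C7 is double-bonded to the methylene end C3. The alkene is ethyl vinyl ether, with the ethoxy group on C8 and the methylene end C6 double-bonded to C8. Two bonds form: C3-C8 and O1-C6. No pair of bonded atoms comes apart, though C3-C7 drops to a single bond, C4-O1 drops to a single bond and C8-C6 drops to a single bond, while C7-C4 rises to a double bond. The halogen sits on C7, which takes part in neither new bond; C7 stands directly next to C3, one end of C3-C8. Each product is a six-membered ring, a dihydropyran, running O1, C4, C7, C3, C8, C6 and back to O1. The halogen stays on C7, now at the double bond C7-C4, and the ethoxy group stays on C8.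

For either member a barrier is the height above the separated molecules; one set of geometries, from the gas phase, serves both media; every barrier below is an electronic energy at B3LYP-D3(BJ)/def2-SVP; gaps of 1.0 kcal/mol or less are left uncalled. Each member's transition state is the exo one; the endo paths are not compared here. The chloro member comes to a barrier of 24.8 kcal/mol in the gas phase, the bromo member to one of 24.3 kcal/mol; the gap, 0.5 kcal/mol, is too close to call. In a conductor-like polarizable continuum model of acetonitrile the barrier is 25.3 kcal/mol for the chloro member and 26.6 kcal/mol for the bromo member, a gap of 1.3 kcal/mol with the chloro member as the lower. The change from the gas phase to the conductor-like model of acetonitrile moves the chloro member's barrier by +0.5 kcal/mol and the bromo member's by +2.3 kcal/mol: the gap (the bromo member's barrier less the chloro member's) goes from -0.5 kcal/mol to +1.3 kcal/mol and so moves by 1.8 kcal/mol. Over 110 counted pairs, made of 138 reactions of this class, a single barrier moves by a median of 1.0 kcal/mol, the gap of a pair by a median of 0.5 kcal/mol, signs left aside; eight of ten gaps keep within 1.3 kcal/mol; of the 65 pairs whose gap is called in the gas phase, the order is kept in the conductor-like model of acetonitrile by 63, turned round by none and too close to call for 2; this pair is among those counted. Should a further pair of this class come up, the gap in the conductor-like model of acetonitrile is usually found within 1.3 kcal/mol of the gap in the gas phase; against a gap's 0.5 kcal/mol, a barrier's own median move is 1.0 kcal/mol: twice as much or more; what is counted is how the change of medium carries through a pair, not the error of the continuum model. The gap of this pair moves by 1.8 kcal/mol, which lies beyond the 1.3 kcal/mol of eight in ten; and an order that cannot be called in the gas phase is called in the conductor-like model of acetonitrile: the lower barrier is the chloro member's.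

How often such an estimate holds was counted on some computed cases of the class; for further cases it may hold less often.

Outside that comparison, on the same geometries, the more reliable ωB97M-V/def2-TZVP gives gas-phase barriers of 32.1 kcal/mol for the chloro member and 31.9 kcal/mol for the bromo member.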